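`O=[N+]([O-])/[CH:2]=[CH:4]/[CH:6]=[CH2:8].CN1C(=O)[CH:5]=[CH:7]C1=O`

On seeing the two structures, the forecaster reasoned that both reacting molecules carry groups that pull electron density away from the carbons that must bond. The forecaster judged that neither molecule would be a good donor toward the other. It reasoned that the barrier should therefore stand above that of a plain diene with the same imide. A further cost was expected from the diene having to take up its cisoid shape, and the forecaster thought that this cost would be folded into a barrier counted from the relaxed, separate molecules. On the two new bonds, the forecaster argued that the nitro group would tie C2 into conjugation and make it the sluggish terminus. The forecaster pictured C8 as the free and more polarizable end of the diene. It reasoned that C8-C5 should be the shorter of the two contacts at the saddle point and that C2-C7 should be the longer one. The forecaster thought that the imide, being symmetric, would add nothing to this difference, so the gap was expected to stay moderate. From such lengths the forecaster concluded that the transition state would be central.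

The structures themselves fix the bookkeeping. As to names, partner A is `[CH2:8]=[CH:6]/[CH:4]=[CH:2]/[N+](=O)[O-]`, which bears C2, C4, C6 and C8, and partner B is `CN1C(=O)[CH:5]=[CH:7]C1=O`, which bears C5 and C7. The whole change is written `O=[N+]([O-])/[CH:2]=[CH:4]/[CH:6]=[CH2:8].CN1C(=O)[CH:5]=[CH:7]C1=O>>CN1C(=O)[C@@H:5]2[CH2:8][CH:6]=[CH:4][C@H:2]([N+](=O)[O-])[C@@H:7]2C1=O`. Two bonds form, C8-C5 and C2-C7, and they join the ends of the four-carbon chain to the two ring carbons of the imide. In the drawn structures C8-C6 drops to a single bond, C4-C2 drops to a single bond, and C5-C7 drops to a single bond, while C6-C4 rises to a double bond. The nitro group stays on C2 throughout, and the product `CN1C(=O)[C@@H]2[C@@H](CC=C[C@@H]2[N+](=O)[O-])C1=O` holds a new six-membered ring fused to the five-membered imide ring. In the calculation the reacting atoms form a ring of six atoms at the transition state, in the endo arrangement, and the path has a single stage.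

The geometry of the saddle point comes next. The optimised structure has C8-C5 measuring 2.22 Å at the transition state. For this contact, the forecast of 2.18 Å for C8-C5 was 0.04 Å too short, which counts as a hit. The other new bond appears with C2-C7 measuring 2.32 Å. The forecast of 2.45 Å for C2-C7 was 0.13 Å too long, which counts as a hit. At the far end these contacts have become ordinary single bonds, with C8-C5 measuring 1.55 Å at the product end of the path and C2-C7 measuring 1.54 Å. The motion across the saddle point is characterised by a single imaginary frequency of 430i cm-1.

The height of the climb needs a convention, stated once: what follows is electronic energy at M06-2X/def2-TZVP on geometries from B3LYP-D3(BJ)/def2-SVP in the gas phase wherever nothing else is named, with each barrier counted from the separated molecules. A decomposition is available on the geometry level, where the 18.0 kcal/mol of electronic energy to distort partner A, the 7.5 kcal/mol of electronic energy to distort partner B and the electronic interaction energy of -18.9 kcal/mol between them add up to the barrier of 6.6 kcal/mol in electronic energy above the separated molecules at B3LYP-D3(BJ)/def2-SVP in the gas phase. With the refined energies the calculation finds a 13.3 kcal/mol barrier in electronic energy above the separated molecules at M06-2X/def2-TZVP//B3LYP-D3(BJ)/def2-SVP in the gas phase. On the barrier, then, the blind forecast of 21.0 kcal/mol for the barrier in electronic energy above the separated molecules at M06-2X/def2-TZVP//B3LYP-D3(BJ)/def2-SVP in the gas phase was 7.7 kcal/mol too high. The overall change is described by a reaction energy in electronic energy between the separate, relaxed molecules of the two sides at M06-2X/def2-TZVP//B3LYP-D3(BJ)/def2-SVP in the gas phase that comes to -47.1 kcal/mol.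

What remains is how far the bonding has changed at the saddle point, and here a definition is required: by bond order is meant the Wiberg bond order in the IAO basis, by charge the IAO charge, at B3LYP-D3(BJ)/def2-SVP. The two new contacts carry a C8-C5 bond order of 0.35 at the transition state and a C2-C7 bond order of 0.29. Within the carbon frame the computed values are a C8-C6 bond order of 1.49, a C4-C2 bond order of 1.47 and a C5-C7 bond order of 1.48, and the central bond of the chain has a C6-C4 bond order of 1.38. Expressed as progress, on average the two forming bonds stand at 32% of their change in bond order. Regarding the position of the saddle point along the path, the blind forecast that the transition state would be central does not hold: the transition state is early.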